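How high is the barrier when this ring starts to move? Start with the drawing and work outward.

`[C@H](Nc1ccc(O)cc1)([NH:8][C@H:6]1[C@@H:10]([C@H:11]([C@H:9]([OH:3])[C@H:4]([NH:7]1)[CH2:2]O)[OH:1])[OH:12])CO`

The moving part is the ring C6-C10-C11-C9-C4-N7, with N7 as its only nitrogen. Going around it, I read a hydroxyl on each of C10, C11 and C9, and a hydroxymethyl arm on C4. C6 is the busy corner, bonded to both N7 and N8. N8 carries the side chain: a carbon bearing its own hydroxymethyl arm and an amino nitrogen, and that nitrogen sits on a phenol ring with its hydroxyl directly opposite.

The step is a piperidine ring passing out of its chair. The chair is the one in which N8 on C6 is equatorial, O12 on C10 is equatorial, O1 on C11 is equatorial, O3 on C9 is equatorial, C2 on C4 is equatorial and H7 on N7 is axial. The neural network potential OrbMol v2 gave geometries and energies.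

The forecaster took this chair as the best arrangement for the ring and reasoned that leaving it meant crossing a top where several ring torsions approach eclipsing, with the plain saturated ring of the same size as the baseline. The groups on C6, C10, C11, C9 and C4 are pairwise gauche, and the forecaster thought they would be squeezed through near-eclipsed positions as the ring flattened, raising the top a little. Some groups also seemed likely to turn flagpole-like in the twist-boat, adding further steric cost. Against that, the forecaster saw a cooperative hydrogen-bond relay along the hydroxyl groups O12, O1 and O3 in the gas phase, only partly broken at the top and able to rebuild in the twist-boat, where new contacts to N7, N8 or the hydroxyl on C2 might also form. The flexible side chain on N8 seemed able to adapt to whichever shape formed, which softened the cost further. The lone pairs on N7 and N8 were also thought to realign around C6 for a small gain. The forecaster therefore settled on a barrier near the parent value and an end point level with the parent's or a little above it.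

Time to open the calculation, starting with the bookkeeping. The potential approximates ωB97M-V in def2-TZVPD. A chair stands at the start and a twist-boat at the end. Values are gas-phase electronic energy, counted from the starting minimum. The ring faces a climb of 12.2 kcal/mol to the saddle point. The barrier rests on one starting conformer. For the barrier the guess stood at 10.5 kcal/mol, 1.7 kcal/mol too low.

Now the end point. The step ends 9.8 kcal/mol above its start. That leaves 2.4 kcal/mol for the reverse step. The guess for end minus start, 5.0 kcal/mol, turned out 4.8 kcal/mol too low.

Last, the geometry along the path, worth copying down. The ring's puckering amplitude is 0.57 Å in the chair, 0.60 Å at the top and 0.77 Å in the twist-boat. The angle sum at N7 moves from about 335° through 345° at the top to about 340°. The group joined through N8-C6 turns as well. Other ways out of this chair, and the other chair, were not computed.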